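`C[C:6]([CH:7]=[CH2:5])=[CH2:8].CO/[CH:1]=[CH:2]/C#N>>CO[C@H:1]1[CH2:8][C:6](C)=[CH:7][CH2:5][C@@H:2]1C#N`

`FC(F)(F)[C:6]([CH:7]=[CH2:5])=[CH2:8].CO/[CH:1]=[CH:2]/C#N>>CO[C@@H:1]1[CH2:8][C:6](C(F)(F)F)=[CH:7][CH2:5][C@H:2]1C#N`

The two reactions drawn here belong to one class: read from left to right, each is a Diels-Alder reaction.

One thing separates the two drawings: the methyl member carries a methyl group on C6 of the diene, and the trifluoromethyl member carries a trifluoromethyl group on that atom. The diene is a chain of four carbons, C8, C6, C7 and C5, with its double bonds between C8 and C6 and between C7 and C5; C8 and C5 are its two methylene ends. In both members its partner is an alkene of C1 and C2, with a methoxy group on C1 and a cyano group on C2. The drawing shows no bond breaking outright. In both members, two bonds form: C5-C2 forms and C8-C1 forms. C5-C7 drops to a single bond, C6-C8 drops to a single bond, C2-C1 drops to a single bond, and C7-C6 rises to a double bond. No new bond forms at C6 itself, and C6 stands next to C8, so the varied group sits one atom away from a reacting end. At the transition state of each member the reacting atoms form a ring of six atoms, endo, with cyano as the reference group. Each product is a cyclohexene, its ring made of C1, C8, C6, C7, C5 and C2. The ring double bond lies between C6 and C7, with the varied group on C6, methoxy on C1 and cyano on C2.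

Gaps of 1.0 kcal/mol or less are left uncalled; the numbers compared are electronic energies in the gas phase; one set of geometries, from B3LYP-D3(BJ)/def2-SVP, serves both levels; a barrier means, for both members, the height above the separated molecules.

The methyl member comes to a barrier of 26.8 kcal/mol at M06-2X/def2-TZVP, the trifluoromethyl member to one of 23.7 kcal/mol; the gap is 3.1 kcal/mol, and the lower barrier is the trifluoromethyl member's.

At ωB97M-V/def2-TZVP, the methyl member has a barrier of 27.5 kcal/mol and the trifluoromethyl member one of 23.9 kcal/mol; the gap is 3.6 kcal/mol, and the lower barrier is the trifluoromethyl member's.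

Going from M06-2X/def2-TZVP to ωB97M-V/def2-TZVP, the barrier of the methyl member moves by +0.7 kcal/mol, that of the trifluoromethyl member by +0.2 kcal/mol; taken as the trifluoromethyl member's barrier less the methyl member's, the gap is -3.1 kcal/mol at M06-2X/def2-TZVP and -3.6 kcal/mol at ωB97M-V/def2-TZVP, a move of 0.5 kcal/mol.

For the 3,577 pairs counted in this class, which 3,821 reactions make up, a gap moves by 0.2 kcal/mol in the median where a barrier moves by 0.8 kcal/mol (sizes alone), and by 0.3 kcal/mol or less in eight pairs of ten; counted over the 1,957 pairs whose gap is called at M06-2X/def2-TZVP: the same order at ωB97M-V/def2-TZVP in 1,832, the other order in none, too close to call in 125; this pair is one of those counted.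

For a further pair of this class, the gap at M06-2X/def2-TZVP carries over to ωB97M-V/def2-TZVP as it is, within 0.3 kcal/mol in eight cases of ten; against a gap's 0.2 kcal/mol, a barrier's own median move is 0.8 kcal/mol: twice as much or more; none of these numbers says how accurate either level is.

This pair's gap moves by 0.5 kcal/mol, beyond the allowance of 0.3 kcal/mol; and the order stands: the lower barrier is the trifluoromethyl member's at M06-2X/def2-TZVP and at ωB97M-V/def2-TZVP.

How often such an estimate holds was counted on some computed cases of the class; for further cases it may hold less often.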